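Notes to self on what the word barrier covers for this cycloaddition, `[CH:9]#[N+:5][O-:2].C[C:8](C)=[CH:6]C=O>>C[C:8]1(C)[CH:9]=[N:5][O:2][C@H:6]1C=O`.

Start with the groups. In `[CH:9]#[N+:5][O-:2]` the carbon C9 carries one hydrogen and is triply bonded to N5, which bears the formal positive charge; O2 sits on N5 and bears the negative one. In `C[C:8](C)=[CH:6]C=O` the alkene carbon C8 holds two methyl groups, and C6 holds one hydrogen and the aldehyde group. The product `C[C:8]1(C)[CH:9]=[N:5][O:2][C@H:6]1C=O` is a five-membered ring. Reading the labels across: C9-C8 forms and O2-C6 forms. C9-N5 drops to a double bond, and C8-C6 drops to a single bond. C8 ends up as the ring carbon with both methyl groups, and C6 becomes a stereocentre that keeps the aldehyde group and now also carries O2. At the saddle point the reacting atoms form a ring of five atoms, and the aldehyde carbonyl group is s-cis to the reacting C8-C6 double bond.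

Open questions: how high is the climb to that saddle point? And is there one number for it, or does the value depend on how the energy is evaluated?

An energy needs its convention stated, once: the level is ωB97M-V/def2-TZVP//B3LYP-D3(BJ)/def2-SVP in the gas phase and the energies are given in electronic energy, unless something else is named; a barrier is counted from the separated molecules.

With the convention fixed, the calculation finds a 16.3 kcal/mol barrier in electronic energy above the separated molecules at ωB97M-V/def2-TZVP//B3LYP-D3(BJ)/def2-SVP in the gas phase.

What do the other levels make of the very same structures? Side by side, on the geometries optimised at B3LYP-D3(BJ)/def2-SVP, the saddle point's and those of the minima on both sides, the barrier in electronic energy above the separated molecules in the gas phase comes to 11.5 kcal/mol at B3LYP-D3(BJ)/def2-SVP, 16.2 kcal/mol at M06-2X/6-311+G(d,p), 15.5 kcal/mol at ωB97X-D/def2-SVP and 16.3 kcal/mol at ωB97M-V/def2-TZVP.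

Now each shift against the level that produced the geometry. For one alternative, going from B3LYP-D3(BJ)/def2-SVP to M06-2X/6-311+G(d,p)//B3LYP-D3(BJ)/def2-SVP, in electronic energy in the gas phase, raises the barrier, counted from the separated molecules, by 4.7 kcal/mol. For the other, going from B3LYP-D3(BJ)/def2-SVP to ωB97X-D/def2-SVP//B3LYP-D3(BJ)/def2-SVP, in electronic energy in the gas phase, raises the barrier, counted from the separated molecules, by 4.0 kcal/mol.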